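What could the forecaster see, and what could it not? It saw the reaction as drawn, `C(c1ccccc1)CSc1n[c:8](cc(Cc2ccccc2)n1)[Cl:9].c1c[n-:3]cc1>>[Cl-:9].c1ccc[n:3]1-[c:8]1nc(nc(c1)Cc1ccccc1)SCCc1ccccc1`, and it saw the level and the medium, but it had no number from any calculation. In the substrate, `c1cccc(Cc2c[c:8](nc(SCCc3ccccc3)n2)[Cl:9])c1`, a six-membered ring with two ring nitrogens bears chlorine Cl9 on carbon C8. The pyrrolide, `[n-:3]1cccc1`, carries its formal negative charge on N3. On the product side stand chloride, `[Cl-]`, and `c1ccccc1CCSc1nc(c[c:8](n1)-[n:3]1cccc1)Cc1ccccc1`, in which N3 is bonded to C8. The change drawn is an attack by an anionic nucleophile on a halogen-bearing aromatic carbon.

What has to be known? How high the barrier stands, and how long each of the two changing bonds is at the saddle point.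

The forecaster reasoned that both ring nitrogens could take up negative charge as C8 turned tetrahedral. It judged the thioether and the benzyl group to be mild donors or spectators. It thought the pyrrolide a modest nucleophile for a naked anion. Chloride should be a good leaving group. The forecaster assumed that the anion would bind deeply against the ring, and that the climb would have to overcome that binding. From this the forecaster inferred a figure for the barrier. It expected C8-N3 to be formed to a good extent at the transition state, though longer than a normal single bond. It expected Cl9-C8 to be stretched modestly beyond its usual aryl value.

Before any energy can be trusted, its terms must be clear. The scale is gas-phase free energy (298 K and 1 atm, low modes after Grimme), from the complex of the two partners. The neural network potential OrbMol v2 gave energies and structures.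

What does the whole step come to in energy? The calculation returns a -41.9 kcal/mol reaction energy, between the minima at either end, the products lying together as one complex. And what does the climb cost? The computed answer is a 6.4 kcal/mol barrier. The blind forecast of 14.0 kcal/mol for the barrier lay 7.6 kcal/mol too high. A single arrangement and conformer of the partners was followed, and a lower one may exist.

Next comes the question of how far each bond has changed, and that needs a definition. GFN2-xTB gave the Wiberg bond orders and the charges. The saddle point has a bond order of 0.32 for C8-N3 in the transition structure beside a bond order of 0.92 for Cl9-C8.

What do the distances say? The product side offers a reference, with a C8-N3 separation of 1.39 Å at the product end. The computed saddle point shows C8-N3 of length 2.14 Å at the saddle point. The forecast of 1.95 Å for C8-N3 was 0.19 Å too short.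

For the breaking bond, the reactant side has Cl9-C8 at 1.74 Å at the path's reactant end. Against it stands Cl9-C8 at 1.76 Å at the transition state. The guess of 1.88 Å for Cl9-C8 came out 0.12 Å too long. The potential stands in for ωB97M-V with def2-TZVPD. The energy of the saddle point was lowered by three tenths of a kcal/mol, to agree with DFT on like steps.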